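The bonds to be made and broken can be read from the labels of `C[CH:1]=[N+:5]=[N-:8].CCN(C)[C:4]#[N:6]>>CCN(C)[C:4]1=[N:6][N:8]=[N:5][C@H:1]1C`. The step drawn here, read from left to right, is a 1,3-dipolar cycloaddition of a diazo compound to a nitrile. Two bonds form, C1-C4 and N8-N6; none breaks. The left-hand molecule, `C[CH:1]=[N+:5]=[N-:8]`, is diazoethane: a chain of three atoms, C1, N5 and N8, with a methyl group and a hydrogen on C1. As drawn, C1 is doubly bonded to N5 and N5 is doubly bonded to N8; N5 carries the formal positive charge, and N8, the terminal atom of the chain, carries the formal negative charge. The partner, `CCN(C)[C:4]#[N:6]`, holds a cyano group, with C4 triply bonded to N6. C4 stands on an amino nitrogen that bears an ethyl and a methyl group, and N6 is a terminal atom with no substituent. That amino nitrogen and its two groups are drawn alike on both sides of the arrow. The new bond C1-C4 joins the two carbons, and the new bond N8-N6 joins the two terminal nitrogens. C1-N5 drops to a single bond, and C4-N6 drops to a double bond. The drawing has a double bond between N5 and N8 on both sides of the arrow. At the saddle point the reacting atoms C1, C4, N6, N8 and N5 form a ring of five atoms. The product, `CCN(C)[C:4]1=[N:6][N:8]=[N:5][C@H:1]1C`, has a new five-membered ring of two carbons and three nitrogens and carries no formal charge. C1 now bears the methyl group, a hydrogen and a drawn configuration, and C4 bears the amino group. Counted from the separated molecules: electronic energies, gas phase, geometries from B3LYP-D3(BJ)/def2-SVP throughout. Between B3LYP-D3(BJ)/def2-SVP and B3LYP-D3(BJ)/def2-TZVP this step's barrier moves by +2.4 kcal/mol: from 16.4 kcal/mol to 18.8 kcal/mol. The 44 steps of its class computed alike show +3.0 kcal/mol in the median for that change, eight of ten between +2.3 kcal/mol and +5.6 kcal/mol: this step lies inside that span. What to allow for on a next step of this class computed alike: 2.6 kcal/mol around the barrier at B3LYP-D3(BJ)/def2-SVP with the class's median added, as in eight of ten or more of these steps. This step's own sum, 19.4 kcal/mol, misses its barrier at B3LYP-D3(BJ)/def2-TZVP by 0.6 kcal/mol: within the allowance; taken as it is, the barrier at B3LYP-D3(BJ)/def2-SVP misses that at B3LYP-D3(BJ)/def2-TZVP by 2.4 kcal/mol; this step is itself among the 44 steps counted.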